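`CO[B:8](OC)[CH2:1][C:6]#[CH:2].CC(C)(F)[CH:9]=[O:7]`

I begin with what is drawn. B8 carries two methoxy groups and the methylene carbon C1. C1 is joined to C6, and C6 is triple-bonded to C2, the terminal carbon. In the other partner, the aldehyde carbon C9 is double-bonded to O7. C9 also carries a tertiary carbon that bears a fluorine and two methyl groups.

The reaction as drawn is `CO[B:8](OC)[CH2:1][C:6]#[CH:2].CC(C)(F)[CH:9]=[O:7]>>CO[B:8](OC)[O:7][C@H:9](C(C)(C)F)[CH:2]=[C:6]=[CH2:1]`.

The step drawn here, read from left to right, is a propargylboration of an aldehyde, in which the far end of the triple bond takes the carbonyl carbon over a ring of six.

Now I read off the changes. C2-C9 forms. B8-O7 forms. C1-B8 breaks. C6-C1 gains double-bond character, and C9-O7 drops from a double to a single bond. On the right I see B8 on O7, C9 bonded to C2, and the chain C2, C6, C1 as an allene.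

Before any number, I set down what one would expect from the structures alone. All three changes should belong to one event through a single cyclic transition state. The forecaster pictured boron acting as an internal Lewis acid on the carbonyl. The fluorine should make the carbonyl more electrophilic, and the two methyl groups should raise the cost of the cyclic arrangement. The two methoxy groups should temper the Lewis acidity of boron. An alkyne end should donate less willingly than an alkene end, so the barrier should sit above that of a simple allyl transfer. The forecaster weighed these into one figure for the barrier above the complex. The forecaster expected C2-C9 to change before C1-B8. The forecaster reasoned that the carbon-carbon bond would be partly formed with the carbon-boron bond largely intact, so the transition state would be central. The path should run in a single stage with no intermediate.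

Now I walk the path. Energies are given in electronic energy at B3LYP-D3(BJ)/def2-SVP in the gas phase, unless something else is named, and a barrier is counted from the complex of the two partners. Bond orders are Wiberg bond orders in the IAO basis.

The atoms to watch are B8, O7, C2 and C9. At 2% of the stretch of the path in which the bonds change the electronic energy at B3LYP-D3(BJ)/def2-SVP in the gas phase is 3.3 kcal/mol above the complex of the two partners, with C2-C9 at 2.93 Å (bond order 0.03), B8-O7 at 2.18 Å (0.17), C1-B8 at 1.62 Å (0.89).

Where does the transition state lie? The transition state lies at 52% of the stretch of the path in which the bonds change.

How high is that climb? The calculation gives a barrier in electronic energy above the complex of the two partners at ωB97M-V/def2-TZVP//B3LYP-D3(BJ)/def2-SVP in the gas phase that comes to 11.8 kcal/mol. Beside it stands a barrier in electronic energy above the complex of the two partners at B3LYP-D3(BJ)/def2-SVP in the gas phase that comes to 9.1 kcal/mol. The blind forecast of 18.0 kcal/mol for the barrier in electronic energy above the complex of the two partners at B3LYP-D3(BJ)/def2-SVP in the gas phase came out 8.9 kcal/mol too high.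

On its position, the blind forecast that the transition state would be central does not hold: the three forming and breaking bonds have made 36% of their change in bond order at the transition state, on average: by that measure (under 40% early, over 60% late) it is early; where it lies on the way, in per cent of the stretch, is another measure.

Do the bonds change together or one after the other? Along the path C1-B8 lags behind B8-O7.

I turn to the pair C2-C9 and C1-B8. The blind forecast that C2-C9 would change before C1-B8 along the path stays open: the calculation does not settle it.

Now the shape of the path as a whole: the forecast that the path would run in one stage holds: the path has a single stage.

I go back to C2-C9, B8-O7 and C1-B8 for one more look. At 98% of the stretch of the path in which the bonds change the electronic energy at B3LYP-D3(BJ)/def2-SVP in the gas phase is 24.0 kcal/mol below the complex of the two partners, with C2-C9 at 1.54 Å (bond order 0.94), B8-O7 at 1.39 Å (1.04), C1-B8 at 2.38 Å (0.10).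

At 98% of that stretch the path is not yet at its end: the energy there lies 17.8 kcal/mol above the minimum at the product end of the path.

The step has a reaction energy of -41.8 kcal/mol in electronic energy between the minima at the two ends of the path at B3LYP-D3(BJ)/def2-SVP in the gas phase.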